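Notes to self on the bonds in `CC[CH:1]=[C:3]=O.C1C[CH:6]=[CH:7]1>>CC[C@@H:1]1[C:3](=O)[C@H:7]2CC[C@@H:6]12`. C1-C6 forms and C3-C7 forms. These are the two new bonds, and with them a four-membered ring closes in the product. C1-C3 drops to a single bond, and C7-C6 drops to a single bond as well. The carbonyl oxygen on C3 stays where it is, and so does the ethyl group on C1.

The players: `CC[CH:1]=[C:3]=O` brings C1 and C3, and `[CH:6]1=[CH:7]CC1` brings C6 and C7 out of its own four-membered ring. The product `CC[C@@H:1]1[C:3](=O)[C@H:7]2CC[C@@H:6]12` therefore has two four-membered rings, and they share the C7-C6 bond. C1, C6 and C7 are all drawn as stereocentres in it.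

What I want to keep from this entry is one thing. How high is the barrier of this step, and how does that number depend on the level named beside it? What does the reaction energy do under the same change of level?

Convention, said one time for everything below: the level is B3LYP-D3(BJ)/def2-SVP in the gas phase and the energies are given in electronic energy, unless something else is named; a barrier is counted from the separated molecules. All structures come from that level, saddle point and minima alike, and every other level is a single point on them.

Starting with the geometry's own level, the step has a barrier of 19.8 kcal/mol in electronic energy above the separated molecules at B3LYP-D3(BJ)/def2-SVP in the gas phase. Across the whole step the calculation finds a reaction energy in electronic energy between the separate, relaxed molecules of the two sides at B3LYP-D3(BJ)/def2-SVP in the gas phase that comes to -32.6 kcal/mol.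

Next, the same functional name with the other basis set. Here the step shows a barrier of 22.6 kcal/mol in electronic energy above the separated molecules at B3LYP-D3(BJ)/def2-TZVP//B3LYP-D3(BJ)/def2-SVP in the gas phase. Against the starting level, in electronic energy in the gas phase, the change from B3LYP-D3(BJ)/def2-SVP to B3LYP-D3(BJ)/def2-TZVP//B3LYP-D3(BJ)/def2-SVP raises the barrier, counted from the separated molecules, by 2.7 kcal/mol. Its companion number is a reaction energy in electronic energy between the separate, relaxed molecules of the two sides at B3LYP-D3(BJ)/def2-TZVP//B3LYP-D3(BJ)/def2-SVP in the gas phase that comes to -25.7 kcal/mol.

Now the two levels with the other functional name, taken one basis set at a time. The single points yield a barrier of 22.8 kcal/mol in electronic energy above the separated molecules at M06-2X/6-31G(d)//B3LYP-D3(BJ)/def2-SVP in the gas phase. For the shift, in electronic energy in the gas phase, the change from B3LYP-D3(BJ)/def2-SVP to M06-2X/6-31G(d)//B3LYP-D3(BJ)/def2-SVP raises the barrier, counted from the separated molecules, by 3.0 kcal/mol. Between the two sides there is a reaction energy in electronic energy between the separate, relaxed molecules of the two sides at M06-2X/6-31G(d)//B3LYP-D3(BJ)/def2-SVP in the gas phase that comes to -36.0 kcal/mol.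

The remaining level comes with a barrier of 24.1 kcal/mol in electronic energy above the separated molecules at M06-2X/6-311+G(d,p)//B3LYP-D3(BJ)/def2-SVP in the gas phase. Set against the geometry's own level, in electronic energy in the gas phase, the change from B3LYP-D3(BJ)/def2-SVP to M06-2X/6-311+G(d,p)//B3LYP-D3(BJ)/def2-SVP raises the barrier, counted from the separated molecules, by 4.2 kcal/mol. The final entry for this level is a reaction energy in electronic energy between the separate, relaxed molecules of the two sides at M06-2X/6-311+G(d,p)//B3LYP-D3(BJ)/def2-SVP in the gas phase that comes to -31.3 kcal/mol.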